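`CO[B:7](OC)[CH2:3]/[CH:6]=[CH:5]\C.C=C[CH:2]=[O:8]`

Let us look at what sits where. B7 carries two methoxy groups and the methylene carbon C3. C3 is joined to C6, C6 is double-bonded to C5, and C5 bears a methyl group. In the other molecule the aldehyde carbon C2 bears a vinyl group and is double-bonded to O8. We write the step out: `CO[B:7](OC)[CH2:3]/[CH:6]=[CH:5]\C.C=C[CH:2]=[O:8]>>C=C[C@@H:2]([C@@H:5](C)[CH:6]=[CH2:3])[O:8][B:7](OC)OC`.

The step drawn here, read from left to right, is an allylboration of an aldehyde.

C5-C2 forms and B7-O8 forms, while C3-B7 breaks. C6-C3 rises to a double bond, and C5-C6 and O8-C2 each drop to a single bond. The reacting atoms form a ring of six atoms, a chair at the saddle point.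

What should the climb cost? The forecaster reasoned that the oxygen lone pairs on boron would blunt its Lewis acidity. The forecaster judged that the vinyl group on C2 would not seriously impede the approach. The forecaster assumed that the methyl group on C5 would add a tolerable cost. The forecaster concluded that these opposing tendencies would set the electronic barrier. For the whole step the forecaster reasoned that boron-oxygen bonds would be markedly stronger than carbon-boron bonds. The sigma bond replacing the carbonyl pi bond was thought to be the stronger of that pair, so the step should be exothermic.

We fix our convention now: barriers are counted from the separated molecules; unless something else is named they are given in electronic energy, in the gas phase, at ωB97M-V/def2-TZVP//B3LYP-D3(BJ)/def2-SVP. The calculation finds a 5.2 kcal/mol barrier in electronic energy above the separated molecules at ωB97M-V/def2-TZVP//B3LYP-D3(BJ)/def2-SVP in the gas phase. The blind forecast of 18.0 kcal/mol for the barrier in electronic energy above the separated molecules at ωB97M-V/def2-TZVP//B3LYP-D3(BJ)/def2-SVP in the gas phase came out 12.8 kcal/mol too high.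

Zero-point energy comes next, and with it we have a 7.0 kcal/mol barrier in electronic energy with zero-point energy above the separated molecules at ωB97M-V/def2-TZVP//B3LYP-D3(BJ)/def2-SVP in the gas phase. Enthalpy brings a 5.8 kcal/mol barrier in enthalpy above the separated molecules at ωB97M-V/def2-TZVP//B3LYP-D3(BJ)/def2-SVP in the gas phase. For free energy we write a 21.8 kcal/mol barrier in free energy (harmonic, 1 atm) above the separated molecules at ωB97M-V/def2-TZVP//B3LYP-D3(BJ)/def2-SVP in the gas phase. Treating the low modes after Grimme gives a 21.5 kcal/mol barrier in free energy (low modes after Grimme, 1 atm) above the separated molecules at ωB97M-V/def2-TZVP//B3LYP-D3(BJ)/def2-SVP in the gas phase.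

The standard state of a free energy for dissolved species is the reference concentration at which every species is taken to stand, namely unit molarity. On that footing we reach a 19.9 kcal/mol barrier in free energy (harmonic, 1 M) above the separated molecules at ωB97M-V/def2-TZVP//B3LYP-D3(BJ)/def2-SVP in the gas phase. Beside it stands a 19.6 kcal/mol barrier in free energy (low modes after Grimme, 1 M) above the separated molecules at ωB97M-V/def2-TZVP//B3LYP-D3(BJ)/def2-SVP in the gas phase.

Now to where the step leads. We find a reaction energy in electronic energy between the minima at the two ends of the path at B3LYP-D3(BJ)/def2-SVP in the gas phase that comes to -30.4 kcal/mol. We also have a reaction energy in electronic energy between the minima at the two ends of the path at ωB97M-V/def2-TZVP//B3LYP-D3(BJ)/def2-SVP in the gas phase that comes to -32.7 kcal/mol. Next comes a reaction energy in electronic energy between the separate, relaxed molecules of the two sides at ωB97M-V/def2-TZVP//B3LYP-D3(BJ)/def2-SVP in the gas phase that comes to -40.4 kcal/mol. The blind forecast of -22.0 kcal/mol for the reaction energy in electronic energy between the separate, relaxed molecules of the two sides at ωB97M-V/def2-TZVP//B3LYP-D3(BJ)/def2-SVP in the gas phase came out 18.4 kcal/mol too high.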